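`Fc1ccccc1C[C:1]#[CH:5].Cl[B:9](Cl)[Cl:2]`

Start with what sits where. The terminal alkyne carbon C5 carries a hydrogen; its neighbour C1 carries a methylene, and that methylene links to a benzene ring with a fluorine on the adjacent ring carbon. The other partner is boron B9 with three chlorines on it, one of them labelled Cl2. The whole thing as drawn: `Fc1ccccc1C[C:1]#[CH:5].Cl[B:9](Cl)[Cl:2]>>Fc1ccccc1C/[C:1](=[CH:5]/[B:9](Cl)Cl)[Cl:2]`. Reading the two sides against each other: C5-B9 forms, C1-Cl2 forms, B9-Cl2 breaks. The product has a double bond between C1 and C5, with B9 and the hydrogen on C5, and Cl2 and the methylene on C1.

As drawn, from left to right, this step is a haloboration of an alkyne, boron and the halogen adding to one side over four centres.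

The saddle point and the minima on both sides were optimised at B3LYP-D3(BJ)/def2-SVP. Every other level in these notes is a single point on those geometries. How high is the barrier at the geometry's own level? How far does that number shift at each other level? For these notes, unless the sentence names something else, read every energy as electronic energy at B3LYP-D3(BJ)/def2-SVP in the gas phase and every barrier as measured from the complex of the two partners.

Shifts come first. A change of basis set comes up to begin with. Going from B3LYP-D3(BJ)/def2-SVP to B3LYP-D3(BJ)/def2-TZVP//B3LYP-D3(BJ)/def2-SVP, in electronic energy in the gas phase, moves the barrier, counted from the complex of the two partners, by 0.9 kcal/mol: the two values count as about the same. Next comes a second functional on that same basis set. Going from B3LYP-D3(BJ)/def2-SVP to PBE0-D3(BJ)/def2-TZVP//B3LYP-D3(BJ)/def2-SVP, in electronic energy in the gas phase, lowers the barrier, counted from the complex of the two partners, by 2.9 kcal/mol. Then a third functional, on a basis set new to these notes. Going from B3LYP-D3(BJ)/def2-SVP to ωB97X-D/6-311+G(d,p)//B3LYP-D3(BJ)/def2-SVP, in electronic energy in the gas phase, raises the barrier, counted from the complex of the two partners, by 1.7 kcal/mol. That third functional goes back on the earlier basis set for the last entry. Going from B3LYP-D3(BJ)/def2-SVP to ωB97X-D/def2-TZVP//B3LYP-D3(BJ)/def2-SVP, in electronic energy in the gas phase, raises the barrier, counted from the complex of the two partners, by 2.3 kcal/mol.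

Now the barriers themselves, starting at the geometry's own level and keeping that same sequence. The barrier in electronic energy above the complex of the two partners in the gas phase, always with the saddle point and the minima on both sides as optimised at B3LYP-D3(BJ)/def2-SVP, comes to 15.2 kcal/mol at B3LYP-D3(BJ)/def2-SVP, 16.1 kcal/mol at B3LYP-D3(BJ)/def2-TZVP, 12.3 kcal/mol at PBE0-D3(BJ)/def2-TZVP, 16.9 kcal/mol at ωB97X-D/6-311+G(d,p) and 17.5 kcal/mol at ωB97X-D/def2-TZVP.

What about the two ends of the path? How far apart do those minima lie at each level? The starting entry is a -17.2 kcal/mol reaction energy between the minima at the two ends of the path, in electronic energy at B3LYP-D3(BJ)/def2-SVP in the gas phase. The change of basis set gives a -16.6 kcal/mol reaction energy between the minima at the two ends of the path, in electronic energy at B3LYP-D3(BJ)/def2-TZVP//B3LYP-D3(BJ)/def2-SVP in the gas phase. With the second functional, the entry is a -21.1 kcal/mol reaction energy between the minima at the two ends of the path, in electronic energy at PBE0-D3(BJ)/def2-TZVP//B3LYP-D3(BJ)/def2-SVP in the gas phase. The third functional gives a -16.3 kcal/mol reaction energy between the minima at the two ends of the path, in electronic energy at ωB97X-D/6-311+G(d,p)//B3LYP-D3(BJ)/def2-SVP in the gas phase. Its entry on the earlier basis set is a -17.1 kcal/mol reaction energy between the minima at the two ends of the path, in electronic energy at ωB97X-D/def2-TZVP//B3LYP-D3(BJ)/def2-SVP in the gas phase.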